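`C[C:6]#[N+:1][S-:8].C1C[C:3](=[O:7])C1`

Two bonds have to be made here, C6-O7 and S8-C3, as we go across `C[C:6]#[N+:1][S-:8].C1C[C:3](=[O:7])C1>>C[C:6]1=[N:1][S:8][C:3]2(CCC2)[O:7]1`. Nothing breaks outright: O7-C3 drops to a single bond, and C6-N1, drawn triple on the left, stands double on the right. The product holds a five-membered ring and a four-membered ring that share one carbon. The step drawn here, read from left to right, is a 1,3-dipolar cycloaddition of a nitrile sulfide to a carbonyl group. Partner A is `C[C:6]#[N+:1][S-:8]`, which bears N1, C6 and S8, and partner B is `[O:7]=[C:3]1CCC1`, which bears C3 and O7. Partner B is a four-membered ring bearing a carbonyl group. C3 is the carbonyl carbon, and a methyl group stands on C6. Each partner has to reach out at two atoms: C6 toward O7, S8 toward C3.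

Let us take the open questions in turn. How long are the new contacts at the saddle point, and how far has each bond come? The optimised structure has 1.93 Å for C6-O7 and 2.55 Å for S8-C3 at the transition state. Beside those we put a C6-O7 distance of 1.36 Å at the product end of the path and an S8-C3 distance of 1.87 Å. To count progress we need a scale: charges are IAO charges and bond orders are Wiberg bond orders in the IAO basis, at B3LYP-D3(BJ)/def2-SVP. On that scale, the bond order of C6-O7 at the transition state, 0.32, and that of S8-C3, 0.37, are about the same. What of the two bonds that lose order? The saddle point holds a bond order of 2.23 for C6-N1 at the transition state and a bond order of 1.52 for O7-C3. Where on the path are we, then? The two forming bonds have made 35% of their change in bond order on average, and the saddle point is early. Is there an intermediate stop along the way? Along the path the bonds change in one stage. Which motion carries us over? We see a single imaginary frequency of 399i cm-1, and of the stretching of the two forming bonds in the imaginary mode, C6-O7 makes up 70%. Which partner gives electrons? Partner A has given up 0.13 e of charge at the transition state, and partner B has taken up 0.13 e of charge at the transition state.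

Now the climb. Energies are given in electronic energy at B3LYP-D3(BJ)/def2-TZVP//B3LYP-D3(BJ)/def2-SVP in the gas phase, unless something else is named, and a barrier is counted from the complex of the two partners. For the step on our board, the calculation gives a barrier in electronic energy above the complex of the two partners at B3LYP-D3(BJ)/def2-TZVP//B3LYP-D3(BJ)/def2-SVP in the gas phase that comes to 16.1 kcal/mol. What does it cost to bend each partner into shape, and what comes back from their contact? The 20.9 kcal/mol of electronic energy to distort partner A, the 9.3 kcal/mol of electronic energy to distort partner B and the electronic interaction energy of -25.7 kcal/mol between them add up to the barrier of 4.5 kcal/mol in electronic energy above the separated molecules at B3LYP-D3(BJ)/def2-SVP in the gas phase. Of the two partners, the electronic distortion energy of partner B at B3LYP-D3(BJ)/def2-SVP in the gas phase, 9.3 kcal/mol, is smaller than that of partner A, 20.9 kcal/mol. Where does the step end? We close the path at a reaction energy in electronic energy between the minima at the two ends of the path at B3LYP-D3(BJ)/def2-TZVP//B3LYP-D3(BJ)/def2-SVP in the gas phase that comes to -19.0 kcal/mol. On the same geometries the more reliable ωB97M-V/def2-TZVP gives this step a reaction energy of -28.5 kcal/mol.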